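`COc1ccc(-c2cnc[c:3]([N:6]=[N+:4]=[N-:1])[n:8]2)cc1`

Look first at what sits around the reacting atoms. The six-membered ring holds two ring nitrogens, and C3 bears the azide group through N6. N8, one of the ring nitrogens, is bonded to C3. The other neighbour of N8 is the ring carbon that carries a methoxyphenyl group. Here is the step as drawn: `COc1ccc(-c2cnc[c:3]([N:6]=[N+:4]=[N-:1])[n:8]2)cc1>>COc1ccc(-c2cnc[c:3]3[n:6][n:4][n:1][n:8]23)cc1`.

What has to happen? N1, the end of the azide chain, must bond to N8. One new bond, N8-N1, forms, and the chain from C3 through N6 and N4 to N1 closes back onto N8. Count the atoms of the drawn product: a five-membered ring now shares an edge with the six-membered ring.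

As drawn, from left to right, this step is an azide-tetrazole ring closure.

So what is open? How high is the barrier of this closure? How far does that number differ from level to level? And what reaction energy does each level give? The saddle point and the minima on both sides were optimised at B3LYP-D3(BJ)/def2-SVP, and every other level you meet here is a single point on those geometries. The level is B3LYP-D3(BJ)/def2-SVP in the gas phase, the energies are given in electronic energy and a barrier is counted from the reactant at its lowest located minimum, unless something else is named.

What does the geometry's own level give for the closure? You get a 21.0 kcal/mol barrier in electronic energy above the reactant at its lowest located minimum at B3LYP-D3(BJ)/def2-SVP in the gas phase. Now take the single points in turn, starting with two basis sets on one functional. The first of these gives a 22.4 kcal/mol barrier in electronic energy above the reactant at its lowest located minimum at M06-2X/6-311+G(d,p)//B3LYP-D3(BJ)/def2-SVP in the gas phase. Its partner with the second basis set gives a 23.6 kcal/mol barrier in electronic energy above the reactant at its lowest located minimum at M06-2X/def2-TZVP//B3LYP-D3(BJ)/def2-SVP in the gas phase. A different functional, on the basis set of the first single point, gives a 21.1 kcal/mol barrier in electronic energy above the reactant at its lowest located minimum at ωB97X-D/6-311+G(d,p)//B3LYP-D3(BJ)/def2-SVP in the gas phase.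

Now turn to the product, in the same order. The geometry's own level has a reaction energy that comes to 3.5 kcal/mol in electronic energy between the reactant and the product, each at its lowest located minimum at B3LYP-D3(BJ)/def2-SVP in the gas phase. The first single point has a reaction energy that comes to -0.7 kcal/mol in electronic energy between the reactant and the product, each at its lowest located minimum at M06-2X/6-311+G(d,p)//B3LYP-D3(BJ)/def2-SVP in the gas phase. Its partner with the second basis set has a reaction energy that comes to -0.1 kcal/mol in electronic energy between the reactant and the product, each at its lowest located minimum at M06-2X/def2-TZVP//B3LYP-D3(BJ)/def2-SVP in the gas phase. The remaining single point has a reaction energy that comes to -1.3 kcal/mol in electronic energy between the reactant and the product, each at its lowest located minimum at ωB97X-D/6-311+G(d,p)//B3LYP-D3(BJ)/def2-SVP in the gas phase.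

And the barrier shifts, each against the geometry's own level? Begin with the first single point: from B3LYP-D3(BJ)/def2-SVP to M06-2X/6-311+G(d,p)//B3LYP-D3(BJ)/def2-SVP the barrier, counted from the reactant at its lowest located minimum, rises by 1.4 kcal/mol; both barriers are in electronic energy in the gas phase. Keep that functional and change the basis set: from B3LYP-D3(BJ)/def2-SVP to M06-2X/def2-TZVP//B3LYP-D3(BJ)/def2-SVP the barrier, counted from the reactant at its lowest located minimum, rises by 2.6 kcal/mol; both barriers are in electronic energy in the gas phase. For the remaining single point, from B3LYP-D3(BJ)/def2-SVP to ωB97X-D/6-311+G(d,p)//B3LYP-D3(BJ)/def2-SVP the barrier, counted from the reactant at its lowest located minimum, moves by 0.1 kcal/mol: the two values count as about the same; both barriers are in electronic energy in the gas phase.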